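How far along its path does the saddle point of this step lie, and where does that stand among the steps of its class?

The groups on the reacting atoms can be read off the drawn reaction, `COC(=O)[C:7](S(C)(=O)=O)=[N+:2]=[N-:9].N#CC[C:1]#[CH:6]>>COC(=O)[C@@:7]1(S(C)(=O)=O)[N:2]=[N:9][C:1](CC#N)=[CH:6]1`. C7, the carbon of the diazo unit in `COC(=O)[C:7](=[N+:2]=[N-:9])S(C)(=O)=O`, bears two groups besides N2: a methyl ester group, bonded through its carbonyl carbon, and a methylsulfonyl group, bonded through sulfur. C7 carries no hydrogen. N2 is the central nitrogen of the diazo unit and is drawn with the positive formal charge. N9 is the terminal nitrogen, drawn with the negative formal charge, and bears no substituent. In the alkyne `[CH:6]#[C:1]CC#N`, C6 is the terminal carbon and bears one hydrogen. C1, the internal alkyne carbon, bears a cyanomethyl group: a methylene group bonded to C1, with the cyano group on that methylene carbon.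

As drawn, from left to right, this step is a 1,3-dipolar cycloaddition of a diazo compound to an alkyne.

Two bonds form in this step. C7-C6 forms between the diazo carbon and the terminal alkyne carbon. N9-C1 forms between the terminal nitrogen and the internal alkyne carbon. C7-N2, drawn as a double bond in the diazo compound, drops to a single bond. C6-C1, a triple bond in the alkyne, is a double bond in the product. N2-N9 is drawn as a double bond on both sides of the arrow. No two atoms bonded in the reactants are parted in the product.

The product `COC(=O)[C@:7]1(S(C)(=O)=O)[CH:6]=[C:1](CC#N)[N:9]=[N:2]1` holds a ring of five atoms, running from C7 through N2, N9, C1 and C6 back to C7. C7 is a ring carbon with four different neighbours: N2, C6, the ester carbon and the sulfur atom, and it is drawn as a stereocentre. The formal charges of the diazo unit are gone. The ester and methylsulfonyl groups stay on C7, the cyanomethyl group stays on C1, and the hydrogen stays on C6. At the saddle point the reacting atoms C7, N2, N9, C1 and C6 form a ring of five atoms.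

At B3LYP-D3(BJ)/def2-SVP in the gas phase: electronic energies, counted from the complex of the two partners; a bond's progress is the share made of its change in Wiberg bond order between the path's two ends. The step has a barrier of 25.3 kcal/mol and a reaction energy of -39.0 kcal/mol. The saddle point in numbers: C7-C6 2.20 Å (bond order 0.32) and N9-C1 2.26 Å (bond order 0.27). The 233 steps of its class, computed alike, have a median of 27% for how far the two forming bonds have come at the saddle point, and eight of ten lie between 23% and 30%; here it is 28% on the mean: this step lies inside that span. Halved at the median of their reaction energies, -44.0 kcal/mol, these steps show a median of 25% at the saddle points of the more downhill half and of 28% in the other half: in this class the bonds have come less far at the saddle points of the more downhill steps; this step is of the less downhill half. Beside two other classes computed alike, from the most downhill on, each with its median reaction energy and the median of how far the bonds have come at its saddle points: this step's own class, 233 steps: -44.0 kcal/mol, 27%; 434 steps of the kind a 1,3-dipolar cycloaddition of an azide to an alkene: -21.0 kcal/mol, 35%; 54 steps of the kind an ester pyrolysis (syn elimination of an acid from a carboxylic or carbonic ester): +9.6 kcal/mol, 53%. Within 4 points of the median of this step's class: there lie eight of ten or more of its steps, and so much a next step of the class has to allow for; less far the more downhill that next step is.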